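I start with `CO[C:8](=[CH2:4])[O:6][CH2:3]/[CH:1]=[CH:5]/c1ccoc1` and read what sits where. C8 carries a methoxy group, the methylene end C4 and the oxygen O6. O6 is tied to the methylene carbon C3. C3 leads on to C1, and C1 is doubly bonded to C5. C5 bears a furyl ring. Now the target, `CO[C:8]([CH2:4][C@@H:5](c1ccoc1)[CH:1]=[CH2:3])=[O:6]`. C4-C5 forms. O6-C3 breaks. C8-O6 rises to a double bond, and that is the carbonyl of a methyl ester. C3-C1 rises to a double bond, a terminal vinyl group. C4-C8 drops to a single bond. C1-C5 drops to a single bond. I commit to that. The reacting atoms form a ring of six at the saddle point, and its shape is a boat.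

How much energy should come out? The forecaster reasoned that a weak carbon-oxygen single bond and a carbon-carbon double bond are traded for a carbon-carbon single bond and a strong ester carbonyl. It expected the lost conjugation between furyl ring and alkene to take a little back.

How high is the climb? The forecaster thought that the methoxy group would make C4 nucleophilic and would ease the shift. It expected the furyl ring to steady a partial positive charge at C5. The boat should then cost something extra over a chair, in the forecaster's view through eclipsing and a flagpole contact of the furyl group, though the latter is a mistake, as the boat's flagpole positions are on C1 and C8, not on C5.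

I need a convention now: the level is ωB97M-V/def2-TZVP//B3LYP-D3(BJ)/def2-SVP in the gas phase and the energies are given in electronic energy, unless something else is named; a barrier is counted from the reactant at its lowest located minimum. The climb comes out as a 27.2 kcal/mol barrier in electronic energy above the reactant at its lowest located minimum at ωB97M-V/def2-TZVP//B3LYP-D3(BJ)/def2-SVP in the gas phase. On the height, the blind forecast of 28.0 kcal/mol for the barrier in electronic energy above the reactant at its lowest located minimum at ωB97M-V/def2-TZVP//B3LYP-D3(BJ)/def2-SVP in the gas phase was 0.8 kcal/mol too high, which counts as a hit. For the two sides I find a reaction energy of -32.5 kcal/mol in electronic energy between the separate, relaxed molecules of the two sides at ωB97M-V/def2-TZVP//B3LYP-D3(BJ)/def2-SVP in the gas phase. The blind forecast of -20.0 kcal/mol for the reaction energy in electronic energy between the separate, relaxed molecules of the two sides at ωB97M-V/def2-TZVP//B3LYP-D3(BJ)/def2-SVP in the gas phase was 12.5 kcal/mol too high.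

Next I keep the geometries and change the level. With the saddle point and the minima on both sides kept as optimised at B3LYP-D3(BJ)/def2-SVP, the barrier in electronic energy above the reactant at its lowest located minimum in the gas phase comes to 21.6 kcal/mol at B3LYP-D3(BJ)/def2-SVP, 29.2 kcal/mol at M06-2X/def2-TZVP, 26.0 kcal/mol at ωB97X-D/6-311+G(d,p), 28.7 kcal/mol at ωB97X-D/def2-SVP and 27.2 kcal/mol at ωB97M-V/def2-TZVP. I take the shifts one by one. Going from B3LYP-D3(BJ)/def2-SVP to ωB97X-D/6-311+G(d,p)//B3LYP-D3(BJ)/def2-SVP, in electronic energy in the gas phase, raises the barrier, counted from the reactant at its lowest located minimum, by 4.4 kcal/mol. Going from B3LYP-D3(BJ)/def2-SVP to ωB97X-D/def2-SVP//B3LYP-D3(BJ)/def2-SVP, in electronic energy in the gas phase, raises the barrier, counted from the reactant at its lowest located minimum, by 7.1 kcal/mol. Going from B3LYP-D3(BJ)/def2-SVP to M06-2X/def2-TZVP//B3LYP-D3(BJ)/def2-SVP, in electronic energy in the gas phase, raises the barrier, counted from the reactant at its lowest located minimum, by 7.6 kcal/mol.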